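Read off the drawing first, with the hydrogen member as `[CH:1]#[N+:4][S-:5].C[C:3](C)=[CH:8]c1ccoc1>>C[C:3]1(C)[CH:1]=[N:4][S:5][C@H:8]1c1ccoc1`. C1 carries a hydrogen and is triply bonded to N4, which leads on to S5. On the other partner, `C[C:3](C)=[CH:8]c1ccoc1`, C3 carries two methyl groups, and C8 carries a hydrogen and the furan ring. Two bonds form, C1-C3 and S5-C8, while C1-N4 drops to a double bond and C3-C8 drops to a single bond, so a ring closes through C1, N4, S5, C8 and C3. The difluoromethyl member changes one thing: its partner is `FC(F)[C:1]#[N+:4][S-:5]`, with the difluoromethyl group in place of the hydrogen on C1. That puts the change directly on an atom that gains a bond, and that atom bonds to the carbon bearing the two methyl groups. The product here is `CC1(C)C(C(F)F)=NS[C@H]1c1ccoc1`.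

The forecaster reasoned that the difluoromethyl group would lower the empty orbital of its partner. It expected a somewhat stronger interaction with the filled orbital of the alkene. The forecaster thought the fluorines and the methyl groups on C3 would be pushed into one another as C1 nears C3, at a cost in energy. With only a hydrogen on C1, that approach should be cheap. The forecaster concluded that this cost would outweigh the electronic gain. It expected the hydrogen member to have the lower barrier and guessed a size for the gap.

What follows is electronic energy at ωB97M-V/def2-TZVP on geometries from B3LYP-D3(BJ)/def2-SVP in the gas phase wherever nothing else is named, with each barrier counted from the separated molecules. The blind forecast that the hydrogen member would have the lower barrier does not hold: the barrier in electronic energy above the separated molecules at ωB97M-V/def2-TZVP//B3LYP-D3(BJ)/def2-SVP in the gas phase for the hydrogen member, 12.4 kcal/mol, is higher than that for the difluoromethyl member, 9.2 kcal/mol. On the size of the gap, the blind forecast of 2.0 kcal/mol for the gap by which the hydrogen member would lie below the other, both barriers taken in electronic energy above the separated molecules at ωB97M-V/def2-TZVP//B3LYP-D3(BJ)/def2-SVP in the gas phase, came out 5.2 kcal/mol too large. Put from one member to the other, the barrier in electronic energy above the separated molecules at ωB97M-V/def2-TZVP//B3LYP-D3(BJ)/def2-SVP in the gas phase of the difluoromethyl member lies 3.2 kcal/mol below that of the hydrogen member.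

Now the two transition states. By bond order is meant the Wiberg bond order in the IAO basis, by charge the IAO charge, at B3LYP-D3(BJ)/def2-SVP. The transition state is early in both members, and the two members are about the same in the mean share of their change in bond order that the two forming bonds have made, the charge on C3, the charge on C8 and the synchronicity, all at the transition state.

The group stands on C1. That atom comes up next, as the carbon end of the new C1-C3 bond. In the calculation, the charge on C1 at the transition state of the difluoromethyl member, 0.03 e, is more positive than that at the transition state of the hydrogen member, -0.06 e. The other end of the partner is S5, and its new bond is S5-C8. There, the charge on S5 at the transition state of the hydrogen member, -0.02 e, is more negative than that at the transition state of the difluoromethyl member, 0.02 e.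

As for where the step ends, the reaction energy in electronic energy between the separate, relaxed molecules of the two sides at ωB97M-V/def2-TZVP//B3LYP-D3(BJ)/def2-SVP in the gas phase for the difluoromethyl member, -59.2 kcal/mol, is lower than that for the hydrogen member, -51.0 kcal/mol. For the same two barriers from the geometry's own energies, the barrier in electronic energy above the separated molecules at B3LYP-D3(BJ)/def2-SVP in the gas phase for the hydrogen member, 7.0 kcal/mol, is higher than that for the difluoromethyl member, 1.4 kcal/mol.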